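`C[CH:9]=[C:3]=O.CC(C)[CH:1]=[C:4]=O`

Which bonds have to be made and which broken among C1, C3, C4 and C9 is read from the reaction as drawn: `C[CH:9]=[C:3]=O.CC(C)[CH:1]=[C:4]=O>>CC(C)[C@@H:1]1[C:3](=O)[C@@H:9](C)[C:4]1=O`. The step drawn here, read from left to right, is a [2+2] cycloaddition of two ketenes to a cyclobutane-1,3-dione. On the left stand two separate molecules. In `C[CH:9]=[C:3]=O`, C9 is double-bonded to C3, and C3 is double-bonded to an oxygen atom; C9 carries a methyl group and one hydrogen atom. In `CC(C)[CH:1]=[C:4]=O`, C1 is double-bonded to C4, and C4 is double-bonded to an oxygen atom; C1 carries an isopropyl group and one hydrogen atom. On the right stands one molecule, `CC(C)[C@H:1]1[C:4](=O)[C@H:9](C)[C:3]1=O`, whose ring holds four carbon atoms. The new bonds are C9-C4 and C3-C1, both drawn as single bonds between carbon atoms: each joins the substituted carbon of one ketene to the oxygen-bearing carbon of the other. C9-C3 drops to a single bond, and C1-C4 drops to a single bond. The ring runs through C1, C3, C9 and C4 in that sequence. C3 and C4 are carbonyl carbons of the product. C1 and C9 are stereocentres, with the configuration at each fixed in the drawing. Each reaction energy is taken between the separate, relaxed molecules of the two sides; the comparison is of electronic energies in the gas phase; one set of geometries, optimised at B3LYP-D3(BJ)/def2-SVP, serves both levels. The reaction energy of this step is -25.1 kcal/mol at B3LYP/def2-SVP, -31.0 kcal/mol at B3LYP-D3(BJ)/def2-SVP, a shift of -5.9 kcal/mol. For this class (52 counted steps), the shift has a median of -7.3 kcal/mol, eight of ten from -7.9 kcal/mol to -5.2 kcal/mol; this step is not among those counted; it lies inside that span. For a further step of this class, take 7.3 kcal/mol off its reaction energy at B3LYP/def2-SVP to estimate the one at B3LYP-D3(BJ)/def2-SVP, give or take 2.1 kcal/mol (how far the span above reaches from its median); the margin is on the shift between the two levels alone, not on how accurate either level is. For this step the rule yields -25.1 kcal/mol less 7.3 kcal/mol, that is -32.4 kcal/mol; the value computed at B3LYP-D3(BJ)/def2-SVP is -31.0 kcal/mol, 1.4 kcal/mol away, inside the margin.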